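In `[CH2:7]=[CH:3][C:1](=[CH2:6])Br` the bromine sits on C1, an inner carbon of the four-carbon chain C6, C1, C3, C7, and both chain ends, C6 and C7, are unsubstituted methylene groups. The partner `[CH2:5]=[O:2]` carries only hydrogens on C5. As drawn, C6-C5 forms and C7-O2 forms, C1-C3 rises to a double bond, C1-C6, C3-C7 and C5-O2 drop to single bonds, and a six-membered ring with one oxygen results, `BrC1=CCOCC1`.

The forecaster reasoned that the carbonyl partner would be sluggish because its carbon-oxygen double bond is strong. It thought that the bromine would change the climb only slightly. The barrier was therefore expected to lie somewhat above that of an all-carbon addition. For the reaction energy, the forecaster argued that trading two pi bonds for two sigma bonds should release energy, but that giving up the strong carbonyl pi bond should make the release smaller than in an all-carbon case.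

A convention is needed at this point: what follows is electronic energy at ωB97M-V/def2-TZVP on geometries from B3LYP-D3(BJ)/def2-SVP in the gas phase wherever nothing else is named, with each barrier counted from the separated molecules. For this saddle point the calculation finds a 21.7 kcal/mol barrier in electronic energy above the separated molecules at ωB97M-V/def2-TZVP//B3LYP-D3(BJ)/def2-SVP in the gas phase. On the height of the climb, the blind forecast of 27.0 kcal/mol for the barrier in electronic energy above the separated molecules at ωB97M-V/def2-TZVP//B3LYP-D3(BJ)/def2-SVP in the gas phase lies 5.3 kcal/mol over the calculated value. The ring closure comes with a -33.1 kcal/mol reaction energy in electronic energy between the separate, relaxed molecules of the two sides at ωB97M-V/def2-TZVP//B3LYP-D3(BJ)/def2-SVP in the gas phase. The blind forecast of -27.0 kcal/mol for the reaction energy in electronic energy between the separate, relaxed molecules of the two sides at ωB97M-V/def2-TZVP//B3LYP-D3(BJ)/def2-SVP in the gas phase lies 6.1 kcal/mol over the calculated value.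

The same saddle point can be quoted from another starting point. The two molecules form a complex on their way in, and from there the optimised structures yield a 23.6 kcal/mol barrier in electronic energy above the complex of the two partners at ωB97M-V/def2-TZVP//B3LYP-D3(BJ)/def2-SVP in the gas phase. At the level of the geometries themselves, counted from the complex of the two partners the barrier in electronic energy at B3LYP-D3(BJ)/def2-SVP in the gas phase is 3.0 kcal/mol higher than counted from the separated molecules. One caution: in a basis of this size each partner borrows the other's basis functions once the two are close, which lowers the complex and the transition state by a few kcal/mol against the separated molecules (basis-set superposition).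

The remaining variable covered here is the level of theory applied to fixed geometries: keeping the structures of the saddle point and of the minima on both sides as B3LYP-D3(BJ)/def2-SVP gave them, the barrier in electronic energy above the separated molecules in the gas phase is 16.4 kcal/mol at B3LYP-D3(BJ)/def2-SVP, 19.1 kcal/mol at B3LYP-D3(BJ)/def2-TZVP, 21.5 kcal/mol at M06-2X/def2-TZVP, 22.1 kcal/mol at ωB97X-D/def2-TZVP and 21.7 kcal/mol at ωB97M-V/def2-TZVP. Against the geometry's own level the shifts can be stated one by one. With the same functional, in electronic energy in the gas phase, the change from B3LYP-D3(BJ)/def2-SVP to B3LYP-D3(BJ)/def2-TZVP//B3LYP-D3(BJ)/def2-SVP raises the barrier, counted from the separated molecules, by 2.6 kcal/mol. For the next functional, in electronic energy in the gas phase, the change from B3LYP-D3(BJ)/def2-SVP to M06-2X/def2-TZVP//B3LYP-D3(BJ)/def2-SVP raises the barrier, counted from the separated molecules, by 5.0 kcal/mol. Finally, in electronic energy in the gas phase, the change from B3LYP-D3(BJ)/def2-SVP to ωB97X-D/def2-TZVP//B3LYP-D3(BJ)/def2-SVP raises the barrier, counted from the separated molecules, by 5.6 kcal/mol.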